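Take `n1c(c([n:10]([CH2:7][C@H](CC)C)[c:4](-[c:1]2[c:2]([F:9])cc(c[c:8]2[F:6])F)[c:5]1[Cl:3])=O)-n1cccn1`, molecule A, and `c1ccccc1OC[c:16]1nn[c:17]([S:18]C(C)C)[n:11]1-[c:13]1[cH:12]ccc[c:14]1F`, molecule B. Which ring turn here is the harder one? Behind both geometries and energies stands a neural network potential, OrbMol v2. Start at the branched carbon chain of molecule A and follow it into the six-membered ring with two nitrogens, past the carbonyl and the pyrazole ring, to C4, bonded to C1 of a benzene ring with three fluorines. In molecule B, start at the isopropyl group, cross its sulfur into the five-membered ring with three nitrogens, and arrive at N11, bonded to C13 of a benzene ring with one fluorine. The step, each time, is the passage of two linked aromatic rings through a common plane. Both axes have a benzene ring at one end and a ring holding nitrogen at the other. They part at the axis atoms: molecule A joins carbon to carbon between two six-membered rings, and molecule B joins a ring nitrogen of a five-membered ring to a benzene carbon.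

Picture each neighbour of the axis as a marker on the rim of its ring, and follow those markers as the benzene ring swings. Hold the ring at C4 still and begin there. Next to the axis of molecule A, N10 bears a methylene carbon, C5 bears a chlorine, C8 bears a fluorine and C2 bears a fluorine. In the flat form of molecule A N10 lines up with C2, and C5 with C8. At the outset the twist of one ring against the other of molecule A is about 70°, at the top 10°, at the finish about 70°. C4-C1 of molecule A stays at 1.48 Å throughout. At the top, where N10 of molecule A meets C2, H7···F9 is down to 1.96 Å. On the edge where C5 of molecule A faces C8, the closest contact at the top is Cl3···F6 at 2.66 Å. The angle C4-C1-C2 of molecule A reads 127° at the top, against 123° at the outset and 121° at the finish. Counting starts at the starting minimum, in gas-phase electronic energy. The turn takes a climb of 34.0 kcal/mol to the saddle point for molecule A. Each barrier comes from one starting conformer only. The end minus the start of molecule A comes to 0.0 kcal/mol, and the two count as level. The potential stands in for ωB97M-V with def2-TZVPD.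

Now swing the benzene ring of the second structure in the same way, with the five-membered ring held still. Around N11-C13 of molecule B, C17 bears a sulfur substituent, C16 bears a methylene carbon, C14 bears a fluorine and C12 bears a hydrogen. At the top C17 of molecule B faces C12 and C16 faces C14. At the top the twist about N11-C13 of molecule B comes to 7°; it is about 65° at the outset and about 75° at the finish. Where C17 of molecule B passes C12, the nearest approach is S18···H12 at 2.21 Å. The group joined through S18-C17 of molecule B turns as well. The path crosses a saddle point 19.3 kcal/mol above the start for molecule B. End minus start of molecule B is 0.4 kcal/mol, too little to call one the lower.

Now put the two climbs side by side. Molecule A has the higher barrier, 14.7 kcal/mol above that of molecule B. Hold that gap beside the drawings. The molecules differ in more than the groups next to the axis. The pyrazole ring of molecule A and the phenoxy group of molecule B, for instance, sit away from the axis. Each molecule has one computed saddle point here, and more may exist.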